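The starting molecule is `CO[C@@H:2]([CH:9]=[CH2:6])[O:1][C:7]#[N:4]`. C2 is a carbon with four different neighbours: a hydrogen, a methoxy group, the vinyl group made of C9 and C6, and the oxygen O1 of a cyanate group. O1 is joined to C7, and C7 carries the terminal nitrogen N4 through a triple bond. C6 is the unsubstituted methylene end of the alkene.

What has to happen to reach `CO/[CH:2]=[CH:9]\[CH2:6][N:4]=[C:7]=[O:1]`? O1-C2 breaks. N4-C6 forms. C2-C9 rises to a double bond. C9-C6 drops to a single bond. Within the cyanate unit, C7-O1 rises to a double bond, and the triple bond between N4 and C7 becomes a double bond. The reacting atoms O1, C2, C9, C6, N4 and C7 make up a ring of six atoms at the transition state. The methoxy group stays on C2 and ends up on the new alkene.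

What would one expect from the drawings alone? The forecaster reasoned that the lone pair of the methoxy oxygen should steady positive character growing on C2 as the cyanate oxygen leaves. It reasoned that the nitrogen end of a straight cyanate unit would have to reach round to C6 before it could bind, so the breaking bond should run in front of the forming one. The forecaster pictured a single event with no intermediate. The forecaster thought that a strongly stabilised product should keep the saddle point from lying near the product end, and it judged that the lagging new bond would place the saddle point midway. For the climb, the forecaster argued that the methoxy group and the conjugated alkene of the product should make this case easier than the unsubstituted parent.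

Two conventions come before any number: charges are IAO charges and bond orders are Wiberg bond orders in the IAO basis, and barriers are counted from the minimum at the reactant end of the path; unless something else is named they are given in electronic energy, in the gas phase, at B3LYP-D3(BJ)/def2-SVP.

Where do the two bonds stand on the way up? The place to look is the gap between O1 and C2 and the distance from N4 to C6: at 26% of the stretch of the path in which the bonds change the electronic energy at B3LYP-D3(BJ)/def2-SVP in the gas phase is 8.6 kcal/mol above the minimum at the reactant end of the path, with N4-C6 at 2.74 Å (bond order 0.08), O1-C2 at 1.99 Å (0.35).

Where does the top of the path lie? In the calculation the transition state lies at 34% of the stretch of the path in which the bonds change. On the position of the saddle point, the blind forecast that the transition state would be central does not hold: judged by how far the bond changes have come, the transition state is early.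

How high is that top? The path itself has an 8.9 kcal/mol barrier in electronic energy above the minimum at the reactant end of the path at B3LYP-D3(BJ)/def2-SVP in the gas phase. Single-point energies on the same geometries yield a 13.8 kcal/mol barrier in electronic energy above the minimum at the reactant end of the path at ωB97M-V/def2-TZVP//B3LYP-D3(BJ)/def2-SVP in the gas phase. The blind forecast of 19.0 kcal/mol for the barrier in electronic energy above the minimum at the reactant end of the path at B3LYP-D3(BJ)/def2-SVP in the gas phase was 10.1 kcal/mol too high.

Which of the two bonds is the quicker to change? Turning to the sequence: the blind forecast that O1-C2 would change before N4-C6 along the path holds: along the path N4-C6 lags behind O1-C2.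

Does the path pause anywhere between the two changes? The forecast that the path would run in one stage holds: along the path the bonds change in one stage.

What is left to look at is the product end, where the nitrogen sits on C6 and the oxygen has moved away from C2: at 99% of the stretch of the path in which the bonds change the electronic energy at B3LYP-D3(BJ)/def2-SVP in the gas phase is 17.2 kcal/mol below the minimum at the reactant end of the path, with N4-C6 at 1.53 Å (bond order 0.88), O1-C2 at 2.80 Å (0.01).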